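One group changes, and only one: the carbonyl carbon on the ring nitrogen carries a 3-chlorophenyl group in `O=C(c1cccc(Cl)c1)N1C=CC1` and a difluoromethyl group in `O=C(C(F)F)N1C=CC1`. Everything else in the two molecules is drawn alike. Both hold a four-membered ring with one nitrogen and three carbons, and that ring is where you should look. Take the labels from the drawn reactions, `O=C(c1cccc(Cl)c1)[N:3]1[CH:5]=[CH:1][CH2:9]1>>O=C(c1cccc(Cl)c1)/[N:3]=[CH:5]/[CH:1]=[CH2:9]` and `O=C(C(F)F)[N:3]1[CH:5]=[CH:1][CH2:9]1>>O=C(C(F)F)/[N:3]=[CH:5]/[CH:1]=[CH2:9]`. What happens as you read them from left to right? N3-C9 breaks and the ring opens. N3-C5 rises to a double bond, C1-C9 rises to a double bond, and C5-C1 drops to a single bond.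

Now, where does the changed group sit? The carbonyl carbon is bonded to N3, the atom that loses a bond. The changed group stands on that carbonyl carbon, outside the ring. So what do you want to ask? Three things. How high is the barrier in each member? What does each transition state look like? Where does each step end?

First, the convention for every energy you will hear: unless something else is named, an energy here is an electronic energy at ωB97M-V/def2-TZVP on geometries from B3LYP-D3(BJ)/def2-SVP in the gas phase and a barrier is counted from the reactant at its lowest located minimum. What does the swap of groups do to the barrier? Going from the 3-chlorophenyl member to the difluoromethyl member raises the barrier in electronic energy above the reactant at its lowest located minimum at ωB97M-V/def2-TZVP//B3LYP-D3(BJ)/def2-SVP in the gas phase by 1.6 kcal/mol, from 36.0 kcal/mol to 37.6 kcal/mol.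

Now turn to the two transition states. The changed group reaches the ring through N3. The bond to ask about is N3-C9, the one ring bond that breaks. Bond orders are Wiberg bond orders in the IAO basis, at B3LYP-D3(BJ)/def2-SVP. How far has N3-C9 come in each member? Put the two side by side: the share of its change in bond order that N3-C9 has made at the transition state of the 3-chlorophenyl member, 46%, and that at the transition state of the difluoromethyl member, 48%, are about the same. And the place of the saddle point along the path? The transition state is central in both members.

That leaves the end of the step, the open chains `C=C/C=N/C(=O)c1cccc(Cl)c1` and `C=C/C=N/C(=O)C(F)F`. How do the two compare? The reaction energy in electronic energy between the reactant and the product, each at its lowest located minimum at ωB97M-V/def2-TZVP//B3LYP-D3(BJ)/def2-SVP in the gas phase for the 3-chlorophenyl member, -13.8 kcal/mol, is lower than that for the difluoromethyl member, -9.3 kcal/mol. Finally, look again at the two barriers: the barrier in electronic energy above the reactant at its lowest located minimum at B3LYP-D3(BJ)/def2-SVP in the gas phase for the difluoromethyl member, 36.1 kcal/mol, is higher than that for the 3-chlorophenyl member, 34.4 kcal/mol.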